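What did the forecaster think of first on seeing `CC(=O)c1ccc([S@@:9](=O)[O:1][CH2:4][C:2]#[CH:7])cc1>>CC(=O)c1ccc([S@:9](=O)([CH:7]=[C:2]=[CH2:4])=[O:1])cc1`? It thought of a ring.

The step drawn here, read from left to right, is a [2,3] rearrangement of a propargyl sulfinate to an allenyl sulfone.

What can the drawing settle by itself? S9 carries the aryl ring with its para acetyl group, a doubly bonded oxygen and O1. O1 is joined to the methylene carbon C4, and C4 is joined to C2, which is triple-bonded to the terminal carbon C7. On the right of the arrow, S9 is bonded to C7 and carries two doubly bonded oxygens. The aryl ring stays on sulfur on both sides, and the acetyl group stays on the ring. C7-S9 forms and C4-O1 breaks. As drawn, C2-C4 rises to a double bond, O1-S9 rises to a double bond, and the triple bond C7-C2 becomes a double bond. Counting from S9 through O1, C4 and C2 to C7 gives five atoms. The drawing settles which bonds change, and it leaves two questions open: how high the climb is, and what its top looks like.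

The forecaster pictured a cyclic array of five atoms in which the sulfur lone pair would reach toward C7 as C4-O1 loosened. What would such a shift cost? The forecaster reasoned that the alkyne carbon would have to bend and that the sulfur-oxygen framework would have to reorganize. It judged that this bending and reorganizing should set the height of the barrier. What would the transition state look like? The forecaster expected both changing bonds to be stretched beyond their equilibrium values and still strongly interacting. It reasoned that C7-S9 should be the longer of the two because it would involve the larger sulfur atom. The forecaster argued that the five-membered arrangement would force progress in both bonds at once. It concluded that the transition state should be central.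

A height means nothing until its convention is stated. In what comes next, barriers are counted from the minimum at the reactant end of the path; unless something else is named they are given in electronic energy, in the gas phase, at ωB97M-V/def2-TZVP//B3LYP-D3(BJ)/def2-SVP.

Where does the step end? For the whole step the calculation finds a reaction energy of -14.1 kcal/mol in electronic energy between the minima at the two ends of the path at ωB97M-V/def2-TZVP//B3LYP-D3(BJ)/def2-SVP in the gas phase.

Does the surrounding medium touch the climb? Going from the gas phase to the SMD (solvation model based on density) continuum model of acetonitrile at B3LYP-D3(BJ)/def2-SVP, in electronic energy, lowers the barrier, counted from the reactant at its lowest located minimum, by 2.8 kcal/mol. As a second case, going from the gas phase to the SMD (solvation model based on density) continuum model of toluene at B3LYP-D3(BJ)/def2-SVP, in electronic energy, lowers the barrier, counted from the reactant at its lowest located minimum, by 1.3 kcal/mol.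

Does the answer hang on the method? On the geometries optimised at B3LYP-D3(BJ)/def2-SVP, the saddle point's and those of the minima on both sides, the barrier in electronic energy above the minimum at the reactant end of the path in the gas phase comes to 32.5 kcal/mol at B3LYP-D3(BJ)/def2-SVP, 31.9 kcal/mol at B3LYP/6-31G(d), 29.4 kcal/mol at B3LYP-D3(BJ)/6-31G(d), 26.5 kcal/mol at B3LYP-D3(BJ)/def2-TZVP and 28.1 kcal/mol at ωB97M-V/def2-TZVP. The blind forecast of 24.0 kcal/mol for the barrier in electronic energy above the minimum at the reactant end of the path at ωB97M-V/def2-TZVP//B3LYP-D3(BJ)/def2-SVP in the gas phase came out 4.1 kcal/mol too low.

Height is one question and geometry is another. How much has the breaking bond stretched? The path opens with C4-O1 measuring 1.43 Å at the reactant end of the path. Next comes C4-O1 measuring 1.56 Å at the transition state. The forecast of 2.10 Å for C4-O1 came out 0.54 Å too long.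

How close have the two atoms of the new bond come? The optimised structures give C7-S9 measuring 1.80 Å at the product end of the path and C7-S9 measuring 1.95 Å at the transition state. On that contact, the forecast of 2.40 Å for C7-S9 came out 0.45 Å too long.

What do the electrons do over these distances? As a scale, bond orders are Wiberg bond orders in the IAO basis and charges are IAO charges, at B3LYP-D3(BJ)/def2-SVP. The forming and the breaking bond carry a bond order of 0.60 for C7-S9 at the transition state and a bond order of 0.75 for C4-O1. Around them the ring of atoms shows a bond order of 1.18 for C2-C4, a bond order of 0.84 for O1-S9 and a bond order of 2.10 for C7-C2.

Where does the charge sit along the way? S9 has 1.24 e on S9 at the reactant end of the path, then 1.65 e on S9 at the transition state. C7 has -0.20 e on C7 at the reactant end of the path, then -0.36 e on C7 at the transition state. O1 has -0.56 e on O1 at the reactant end of the path, then -0.62 e on O1 at the transition state. C4 has -0.06 e on C4 at the reactant end of the path, then -0.07 e on C4 at the transition state.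

One question remains: how much of each bond's change is done at the top of the climb? C7-S9 stands at 81% of its change in bond order, and C4-O1 stands at 20% of its change in bond order. At the transition state, C4-O1 is less advanced than C7-S9. The bonds are further out of step than the forecaster's guess of progress in both at once suggested. The two forming and breaking bonds have made 50% of their change in bond order on average at the transition state. The blind forecast that the transition state would be central holds: the saddle point is central.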